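At the reactant end of the path, before any bond has started to change, a ketene and a cyclic alkene each still have all their bonds as drawn, and the step reads `O=[C:9]=[CH:2]Cl.C1C[CH:8]=[CH:6]O1>>O=[C:9]1[C@H:2](Cl)[C@H:8]2CCO[C@@H:6]12`.

As drawn, from left to right, this step is a [2+2] cycloaddition of a ketene with an alkene to a cyclobutanone.

Take the ketene first. In `O=[C:9]=[CH:2]Cl`, C9 is the central carbon of the cumulated unit, with a double bond to oxygen on one side and a double bond to C2 on the other. C2 is the terminal carbon, and it bears one chlorine and one hydrogen.

The alkene is dihydrofuran, `C1=COCC1`. Its ring has five members: one oxygen, two methylene groups and the two alkene carbons. In the labelled form, `C1C[CH:8]=[CH:6]O1`, the double bond joins C6 and C8. C6 bears one hydrogen and is bonded directly to the ring oxygen. C8 bears one hydrogen and is bonded to a methylene group of the ring.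

Two new bonds join these four carbons. C2-C8 forms, linking the chlorine-bearing carbon of the ketene to the alkene carbon next to the methylene group. C9-C6 forms, linking the central carbon of the ketene to the alkene carbon next to the ring oxygen. C2-C9 drops to a single bond, and C6-C8 drops to a single bond. The carbon-oxygen double bond at C9 stays as drawn and becomes the carbonyl group of the product. No bond of either reactant breaks as drawn. These drawings fix the two ends of the path and nothing between them.

The product, `O=C1[C@H](Cl)[C@H]2CCO[C@@H]12`, is a cyclobutanone whose four-membered ring shares one edge with a five-membered ring. Going round the new ring in `O=[C:9]1[C@H:2](Cl)[C@H:8]2CCO[C@@H:6]12`, the atoms run C9, C2, C8, C6 and back to C9. C9 is the carbonyl carbon. C2 carries the chlorine and one hydrogen and stands next to the carbonyl group. C6 carries the ring oxygen and also stands next to the carbonyl group. C8 and C6 are the two carbons shared with the oxygen-containing ring. The drawn product has a defined configuration at C2, C8 and C6.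

Counted from the complex of the two partners, the energies are electronic, at B3LYP-D3(BJ)/def2-SVP in the gas phase; how far a bond has come is measured by the share made of its change in Wiberg bond order from end to end of the path. 23.3 kcal/mol is the barrier, -23.6 kcal/mol the reaction energy. The saddle point has C2-C8 at 2.58 Å (bond order 0.27) and C9-C6 at 1.73 Å (bond order 0.60). At the saddle point the two forming bonds have come 47% of their way on the mean; its class, 53 steps computed alike, has a median of 41%, with eight of ten from 26% to 49%: this step lies inside that span. Up to a reaction energy of -28.4 kcal/mol, their median, these steps make up the more downhill half, with saddle points at a median of 30%; the other half at 47%: in this class the bonds have come less far at the saddle points of the more downhill steps; this step is of the less downhill half. From class to class: of the 87 classes computed alike, the third whose median reaction energies are the most downhill (-107.9 kcal/mol to -31.5 kcal/mol) has its classes' saddle points at a median of 27%, the middle third 39%, the third at the uphill end (-9.5 kcal/mol to +39.7 kcal/mol) 51%; this step's class, at -28.4 kcal/mol, is of the middle third; for related steps textbooks know this direction, the more downhill the earlier the saddle point, as the Hammond postulate. Of every 100 steps of this step's class 0 have the bond in C2-C8's place further along at the saddle point, 100 the one in C9-C6's place, and in 0 the two are level or no call can be made; in this step C9-C6 is the further along.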